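`C1CCC([C:4]2=[CH:6][CH2:8]O[CH2:7]2)C1`

A cyclopentyl group sits on C4 of the five-membered ring in `C1CCC([C:4]2=[CH:6][CH2:8]O[CH2:7]2)C1`, the neighbouring ring carbon C6 bears one hydrogen, and the ring oxygen stands between the two methylene carbons C8 and C7. The reaction as drawn is `C1CCC([C:4]2=[CH:6][CH2:8]O[CH2:7]2)C1>>C1CCC([c:4]2[cH:6][cH:8]o[cH:7]2)C1.[H][H]`. As drawn, from left to right, this step is a loss of dihydrogen from a five-membered ring (a 1,4-elimination across the ring). The reactant is a dihydrofuran: four ring carbons and one ring oxygen, with C4-C6 as the one double bond of the ring. C7 is bonded to the ring oxygen and to C4, the carbon that carries the cyclopentyl group. C8 is bonded to the ring oxygen and to C6, the carbon that carries a hydrogen. Each methylene carbon bears two hydrogens, and one leaves from each: H7 from C7 and H8 from C8. The H7-C7 bond breaks, and the C8-H8 bond breaks. The two departing hydrogens are joined as the H7-H8 bond forms, and this new bond makes up the second product, dihydrogen, `[H][H]`. In the ring of the furan `C1CCC([c:4]2[cH:6][cH:8]o[cH:7]2)C1`, C4-C6 drops to a single bond, C7-C4 rises to a double bond, and C6-C8 rises to a double bond; C8, C6 and C7 now each bear one hydrogen, and C4 bears the cyclopentyl group. The two bonds from the ring oxygen to C8 and C7 are single bonds on both sides as drawn, and the cyclopentyl ring is drawn alike on both sides. Electronic energies in the gas phase, barriers from the reactant at its lowest located minimum; both levels on geometries from B3LYP-D3(BJ)/def2-SVP. 51.5 kcal/mol at B3LYP-D3(BJ)/def2-SVP, 54.4 kcal/mol at ωB97M-V/def2-TZVP: this step's barrier moves by +2.9 kcal/mol between the two. That move has a median of +2.8 kcal/mol in its class (149 steps computed alike) and runs from +2.2 kcal/mol to +3.6 kcal/mol in eight of ten: this step lies inside that span. For a next step of this class computed alike: add the class's median to the barrier at B3LYP-D3(BJ)/def2-SVP and allow for 0.8 kcal/mol: so near the sum came to the barrier at ωB97M-V/def2-TZVP in eight of ten or more of these steps. For this step too the sum came within the allowance: 54.3 kcal/mol, 0.1 kcal/mol from its barrier at ωB97M-V/def2-TZVP.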